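`O=[C:8]=[C:2](Cl)Cl.CN(C)C(=O)C(C)(C)[C:7]#[CH:3]`

Both reactions start from the same partner, `O=[C:8]=[C:2](Cl)Cl`, in which C8 carries the oxygen and C2 carries the two chlorine atoms. Both bring it to a terminal triple bond, C7-C3, with a hydrogen on C3 and a quaternary carbon on C7. That quaternary carbon holds two methyl groups in both reactions. In both, C2-C3 forms and C8-C7 forms in the same step, and a ring closes through C2, C3, C7 and C8. The drawn product holds a four-membered ring with one carbonyl group.

What, then, is changed? One group on the quaternary carbon. The dimethylcarbamoyl member has the reaction `O=[C:8]=[C:2](Cl)Cl.CN(C)C(=O)C(C)(C)[C:7]#[CH:3]>>CN(C)C(=O)C(C)(C)[C:7]1=[CH:3][C:2](Cl)(Cl)[C:8]1=O`. The cyclopropyl member carries a three-membered ring in that place: `O=[C:8]=[C:2](Cl)Cl.CC(C)(C1CC1)[C:7]#[CH:3]>>CC(C)(C1CC1)[C:7]1=[CH:3][C:2](Cl)(Cl)[C:8]1=O`. The first atom of the group is bonded to the quaternary carbon, and the quaternary carbon is bonded to C7. One atom thus separates the group from a carbon that takes on a new bond; the group touches no reacting atom directly.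

Three questions stand open. How high is the barrier in each member, and what does the exchange of one group do to it? What does each transition state look like? And where does each reaction end?

Start with the barrier. Here the level is ωB97M-V/def2-TZVP//B3LYP-D3(BJ)/def2-SVP in the gas phase, energies are told in electronic energy and a barrier is measured from the separated molecules, save where something else is named. In the calculation, going from the cyclopropyl member to the dimethylcarbamoyl member lowers the barrier in electronic energy above the separated molecules at ωB97M-V/def2-TZVP//B3LYP-D3(BJ)/def2-SVP in the gas phase by 1.5 kcal/mol, from 18.3 kcal/mol to 16.8 kcal/mol.

Next comes the transition state of each member, one bond at a time. C7 is the reacting carbon joined to the quaternary carbon, and C8-C7 is the new bond at that carbon. C2-C3 is the new bond at the other end of the triple bond. How long is each of the two at the saddle point? In the optimised structures, C8-C7 at the transition state of the cyclopropyl member, 1.70 Å, is shorter than C2-C3, 2.77 Å, while C2-C3 at the transition state of the dimethylcarbamoyl member, 2.75 Å, is longer than C8-C7, 1.71 Å.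

By bond order is meant the Wiberg bond order in the IAO basis, at B3LYP-D3(BJ)/def2-SVP. Measured that way, how far has each new bond come within its own member? C8-C7 is further along than C2-C3 at the transition state of the cyclopropyl member, and C8-C7 is further along than C2-C3 at the transition state of the dimethylcarbamoyl member.

Where do the two saddle points stand on the path from the separated molecules to the ring product? The transition state is early in both members. And how do the two members compare, bond by bond, at that point? The two members are about the same in the C2-C3 distance, the C8-C7 distance, the share of its change in bond order that C2-C3 has made and the share of its change in bond order that C8-C7 has made, all at the transition state.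

Where does the step end? Each member reaches its own ring product, and in the calculation the reaction energy in electronic energy between the separate, relaxed molecules of the two sides at ωB97M-V/def2-TZVP//B3LYP-D3(BJ)/def2-SVP in the gas phase for the cyclopropyl member, -55.7 kcal/mol, and that for the dimethylcarbamoyl member, -56.3 kcal/mol, are about the same.

One question remains: what does the barrier look like at the level used for the geometries? There, the barrier in electronic energy above the separated molecules at B3LYP-D3(BJ)/def2-SVP in the gas phase for the cyclopropyl member, 10.7 kcal/mol, is higher than that for the dimethylcarbamoyl member, 8.9 kcal/mol.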